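`C[SiH:2](C)[CH2:3]/[CH:5]=[CH:7]/c1ccccc1Cl>>C[SiH:2](C)[C@@H:7](c1ccccc1Cl)[CH:5]=[CH2:3]`

`CC(C)C/[CH:7]=[CH:5]/[CH2:3][SiH:2](C)C>>CC(C)C[C@H:7]([CH:5]=[CH2:3])[SiH:2](C)C`

The pair shown is made of two reactions of a single class: from left to right as drawn, a 1,3-silyl shift of an allylsilane each time.

In both reactions the left-hand side is an allylsilane: a silicon atom, Si2, carrying one hydrogen and two methyl groups, is bonded to the methylene carbon C3, and C3 is joined to C5, which is double-bonded to C7. The right-hand side of each reaction holds an isomer of that molecule in which C3 is a terminal methylene carbon, double-bonded to C5, and C7 is a saturated carbon bearing silicon. The right-hand side has the Si2-C7 bond, which the left-hand side lacks; the Si2-C3 bond is gone. C3-C5 rises to a double bond and C5-C7 drops to a single bond. The one group that is changed stands on C7. In the 2-chlorophenyl member it is a benzene ring bonded to C7 through one ring carbon, with chlorine on the ring carbon next to that one; in the isobutyl member it is a methylene carbon bonded to C7 and carrying a carbon with two methyl groups. On both sides this group is attached directly to C7, an atom whose bonds change: on the left-hand side to a doubly bonded carbon, on the right-hand side to a carbon that also bears Si2, C5 and a hydrogen.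

The reaction energies compared are electronic ones, for the gas phase; reaction energies are ranked with their signs, the more negative being the lower, and not ranked at 1.0 kcal/mol or less apart; at neither level is a structure relaxed again: reactants and products stand as optimised at B3LYP-D3(BJ)/def2-SVP; for both members the reaction energy is taken between the reactant and the product, each at its lowest located minimum, right-hand side less left-hand side. At B3LYP/def2-SVP the 2-chlorophenyl member shows a reaction energy of 7.5 kcal/mol, the isobutyl member one of 5.4 kcal/mol, so that the isobutyl member lies 2.1 kcal/mol lower. The 2-chlorophenyl member has a reaction energy of 3.9 kcal/mol at B3LYP-D3(BJ)/def2-SVP, the isobutyl member one of 3.2 kcal/mol; with a difference of 0.7 kcal/mol no lower member is named. The difference, the isobutyl member's reaction energy less the 2-chlorophenyl member's, is what a formal exchange would cost or give: the isobutyl member's reaction forwards together with the 2-chlorophenyl member's backwards. The 2-chlorophenyl member's reaction energy shifts by -3.6 kcal/mol between B3LYP/def2-SVP and B3LYP-D3(BJ)/def2-SVP; the isobutyl member's shifts by -2.2 kcal/mol: the difference goes from -2.1 kcal/mol to -0.7 kcal/mol, a change of 1.4 kcal/mol. In this class, where 245 pairs of 186 reactions are counted, the median sizes are 2.2 kcal/mol for the shift of a reaction energy and 0.6 kcal/mol for the change of a difference; in eight pairs out of ten the change stays at 1.2 kcal/mol or less; for the 117 pairs that can be ranked at B3LYP/def2-SVP, the ranking at B3LYP-D3(BJ)/def2-SVP is the same in 106, reversed in 1 and too close to call in 10; that count includes this pair. In the case of one more pair from this class, the difference at B3LYP/def2-SVP is kept as the estimate at B3LYP-D3(BJ)/def2-SVP, with 1.2 kcal/mol either way covering eight cases out of ten; the lower member stays the lower in 106 of 117 pairs that can be ranked; the 0.6 kcal/mol of a difference compares with 2.2 kcal/mol for a reaction energy on its own: at least double; what is measured is the change of level, not the error of either level. The rule, applied to this pair, misses by 1.4 kcal/mol, outside the 1.2 kcal/mol allowed; the isobutyl member lies lower at B3LYP/def2-SVP, while at B3LYP-D3(BJ)/def2-SVP no lower member can be named.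

How often such an estimate holds was counted on some computed cases of the class; for further cases it may hold less often.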